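Two bonds break and one forms in `CC[C:3](CC(F)(F)F)([CH2:7]C)[S@:5](C)=[O:1]>>CC/[C:3](CC(F)(F)F)=[CH:7]\C.C[S:5][OH:1]`: H7-C7 breaks, C3-S5 breaks and H7-O1 forms. The step drawn here, read from left to right, is a sulfoxide syn elimination. Now read the drawing with me. C3 carries the sulfur, an ethyl group, a methylene bearing the trifluoromethyl group, and C7, which is the methylene of a second ethyl group. S5 carries a methyl group and O1. So what has to happen? H7 travels from C7 to O1, S5 leaves C3 and takes O1 with it, S5-O1 drops to a single bond, and C7-C3 rises to a double bond. On the right you have an alkene and a small sulfur species in which S5 holds a methyl group and O1, and O1 holds the former H7.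

How much does it cost to reach the saddle point between those two ends? Is that cost one number or several? And where does the step end, measured from its start?

Let us fix our terms. What follows is electronic energy at ωB97M-V/def2-TZVP on geometries from B3LYP-D3(BJ)/def2-SVP in the gas phase, with each barrier counted from the reactant at its lowest located minimum, wherever nothing else is named. For this step the calculation gives a barrier of 32.2 kcal/mol in electronic energy above the reactant at its lowest located minimum at ωB97M-V/def2-TZVP//B3LYP-D3(BJ)/def2-SVP in the gas phase. That is the bottom rung of our ladder.

What is the next rung? Add the zero-point energy, and you have a barrier of 28.2 kcal/mol in electronic energy with zero-point energy above the reactant at its lowest located minimum at ωB97M-V/def2-TZVP//B3LYP-D3(BJ)/def2-SVP in the gas phase.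

The enthalpy of activation is the difference in enthalpy between the transition state and the reactant, the heat taken up at constant pressure in going from one to the other, with the thermal energy of each counted in. Here the climb comes out as a barrier of 28.3 kcal/mol in enthalpy above the reactant at its lowest located minimum at ωB97M-V/def2-TZVP//B3LYP-D3(BJ)/def2-SVP in the gas phase.

And free energy? The harmonic treatment yields a barrier of 27.6 kcal/mol in free energy (harmonic, 1 atm) above the reactant at its lowest located minimum at ωB97M-V/def2-TZVP//B3LYP-D3(BJ)/def2-SVP in the gas phase. What about the low modes? Treated after Grimme, they bring you to a barrier of 27.9 kcal/mol in free energy (low modes after Grimme, 1 atm) above the reactant at its lowest located minimum at ωB97M-V/def2-TZVP//B3LYP-D3(BJ)/def2-SVP in the gas phase.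

The top rung is the standard state. Change it, and the harmonic treatment yields a barrier of 27.6 kcal/mol in free energy (harmonic, 1 M) above the reactant at its lowest located minimum at ωB97M-V/def2-TZVP//B3LYP-D3(BJ)/def2-SVP in the gas phase. With the low modes after Grimme, you arrive at a barrier of 27.9 kcal/mol in free energy (low modes after Grimme, 1 M) above the reactant at its lowest located minimum at ωB97M-V/def2-TZVP//B3LYP-D3(BJ)/def2-SVP in the gas phase. Every one of these numbers belongs to one and the same saddle point.

So where does the step lead? The path has a reaction energy of 6.2 kcal/mol in electronic energy between the minima at the two ends of the path at ωB97M-V/def2-TZVP//B3LYP-D3(BJ)/def2-SVP in the gas phase. It also has a reaction energy of -2.3 kcal/mol in electronic energy between the minima at the two ends of the path at B3LYP-D3(BJ)/def2-SVP in the gas phase.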